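`C[C@H:7]([CH:8]=[O:4])[CH2:2][OH:5]`

Six atoms carry every change in this step, and at the saddle point they form a ring: O4, C8, C7, C2, O5 and H5. In the reactant `C[C@H:7]([CH:8]=[O:4])[CH2:2][OH:5]` these atoms form an open chain. The aldehyde oxygen O4 is doubly bonded to C8, C8 is joined to the stereocentre C7, C7 bears a methyl group and the methylene carbon C2, and C2 carries the hydroxyl group made of O5 and H5. The products are the enol `C/[CH:7]=[CH:8]/[OH:4]` and formaldehyde, `[O:5]=[CH2:2]`.

Reading the drawn structures against each other gives the full list of changes. O4-H5 forms, while O5-H5 breaks, so the hydroxyl hydrogen passes from one oxygen to the other. C7-C2 breaks, which separates the two fragments. C2-O5 rises to a double bond in the departing formaldehyde. C7-C8 rises to a double bond in the enol, and C8-O4 drops to a single bond. Three bonds around the ring are thus given up or reduced in order, and three are made or raised in order.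

The structures say which bonds change; they do not say what the passage costs. How high is the barrier, and what is the energy difference between the two ends of the path? For one saddle point, how much does the answer move when the level of theory is changed while the structures are kept? A convention is needed before any value is quoted: energies are given in electronic energy at B3LYP-D3(BJ)/def2-SVP in the gas phase, unless something else is named, and a barrier is counted from the minimum at the reactant end of the path.

For the step as optimised, the calculation gives a barrier of 33.7 kcal/mol in electronic energy above the minimum at the reactant end of the path at B3LYP-D3(BJ)/def2-SVP in the gas phase. The accompanying quantity is a reaction energy of 21.4 kcal/mol in electronic energy between the minima at the two ends of the path at B3LYP-D3(BJ)/def2-SVP in the gas phase.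

The first variation keeps the functional and basis set and removes the dispersion correction only. The calculation then gives a barrier of 34.2 kcal/mol in electronic energy above the minimum at the reactant end of the path at B3LYP/def2-SVP//B3LYP-D3(BJ)/def2-SVP in the gas phase. Stated as a shift, at B3LYP-D3(BJ)/def2-SVP, in electronic energy, the D3(BJ) dispersion term moves the barrier, counted from the minimum at the reactant end of the path, by 0.5 kcal/mol, which counts as about the same.

The next variation changes both functional and basis set. The single points yield a barrier of 37.5 kcal/mol in electronic energy above the minimum at the reactant end of the path at M06-2X/def2-TZVP//B3LYP-D3(BJ)/def2-SVP in the gas phase, alongside a reaction energy of 23.3 kcal/mol in electronic energy between the minima at the two ends of the path at M06-2X/def2-TZVP//B3LYP-D3(BJ)/def2-SVP in the gas phase. Against the geometry's own level, going from B3LYP-D3(BJ)/def2-SVP to M06-2X/def2-TZVP//B3LYP-D3(BJ)/def2-SVP, in electronic energy in the gas phase, raises the barrier, counted from the minimum at the reactant end of the path, by 3.7 kcal/mol.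

The remaining functional shares that basis set. Here the calculation gives a barrier of 39.2 kcal/mol in electronic energy above the minimum at the reactant end of the path at ωB97M-V/def2-TZVP//B3LYP-D3(BJ)/def2-SVP in the gas phase, with a reaction energy of 23.7 kcal/mol in electronic energy between the minima at the two ends of the path at ωB97M-V/def2-TZVP//B3LYP-D3(BJ)/def2-SVP in the gas phase. For this saddle point, going from B3LYP-D3(BJ)/def2-SVP to ωB97M-V/def2-TZVP//B3LYP-D3(BJ)/def2-SVP, in electronic energy in the gas phase, raises the barrier, counted from the minimum at the reactant end of the path, by 5.5 kcal/mol.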